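`C[C:9]#[N+:2][N-:5][C:7](c1cccc(C#N)c1)=[C:10](C)[CH3:4]`

Where between C4 and C9 does the hydrogen H4 stand at the saddle point of this step? The reaction as drawn is `C[C:9]#[N+:2][N-:5][C:7](c1cccc(C#N)c1)=[C:10](C)[CH3:4]>>C/[CH:9]=[N:2]/[N:5]=[C:7](/c1cccc(C#N)c1)[C:10](C)=[CH2:4]`. As drawn, from left to right, this step is a [1,6] shift of hydrogen from a methyl group, cis to the dipole on the far carbon of the vinyl group, to the nitrile carbon of an N-vinyl nitrile imine, giving an azine. This shift is one of two rival steps of this nitrile imine, and this calculation does not show it to beat the other, ring closure to a 4H-pyrazole.

Begin with what the drawing settles. In the reactant, C9 carries a methyl group and is triply bonded to N2. N2 bears the positive formal charge and N5 the negative one. N5 is bonded to C7, which carries a benzene ring with a cyano group on it and is double-bonded to C10. C10 holds two methyl groups, and C4, with H4 on it, is the carbon of one of them. One bond forms, H4-C9, and one breaks, H4-C4. The chain between them has to change as well. C4-C10 rises to a double bond, C10-C7 drops to a single bond and C7-N5 rises to a double bond. N2-C9 is a double bond in the product, and the formal charges are gone.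

The drawing leaves the rest open. How long are the two bonds to H4 at the saddle point? The optimised structure has H4-C9 at 1.41 Å and H4-C4 at 1.32 Å at the transition state. For comparison, the ends of the path have H4-C4 measuring 1.11 Å at the reactant end of the path and H4-C9 measuring 1.10 Å at the product end of the path.

Lengths of two separate bonds still need a common gauge. By bond order is meant the Wiberg bond order in the IAO basis, by charge the IAO charge, at B3LYP-D3(BJ)/def2-SVP. The two bonds to H4 show an H4-C9 bond order of 0.40 at the transition state and an H4-C4 bond order of 0.52. How far has each come? H4-C9 has covered 43% of the way to its product bond order, and H4-C4 has covered 45% of the way to its product bond order. At the transition state, H4-C4 and H4-C9 are about equally far along. The calculation also returns a synchronicity of 0.98 at the transition state, and on average the two forming and breaking bonds stand at 44% of their change in bond order at the transition state. The saddle point is central, and the path has a single stage.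

What of the chain? The saddle point has a C4-C10 bond order of 1.28 at the transition state and a C7-N5 bond order of 1.28. Beside these stand a C10-C7 bond order of 1.41 and an N2-C9 bond order of 1.98.

Does H4 pick up charge in transit? The calculation places 0.13 e on H4 at the reactant end of the path and 0.12 e on H4 at the transition state.

One thing remains to be known: the energy. The setting, unless another is named: enthalpy, PBE0-D3(BJ)/def2-TZVP//B3LYP-D3(BJ)/def2-SVP, the gas phase, with a barrier measured from the reactant at its lowest located minimum. How high is the climb? The computed step has a barrier that comes to 18.1 kcal/mol in enthalpy above the reactant at its lowest located minimum at PBE0-D3(BJ)/def2-TZVP//B3LYP-D3(BJ)/def2-SVP in the gas phase. And where does it end? The step closes with a -20.8 kcal/mol reaction energy in enthalpy between the reactant and the product, each at its lowest located minimum at PBE0-D3(BJ)/def2-TZVP//B3LYP-D3(BJ)/def2-SVP in the gas phase.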